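`CC(C)OC(=O)[N:2]=[S@:7](C)[CH2:6][CH3:9]`

The groups around the reacting atoms can be read straight off the drawing. S7 carries a methyl group and an ethyl group, and it is doubly bonded to N2. The ethyl group is attached through its methylene carbon C6, with C9 as its methyl end, and H9 is one of the three hydrogens on C9. N2 carries an isopropoxycarbonyl group, with the carbonyl carbon directly on the nitrogen. The reaction as drawn is `CC(C)OC(=O)[N:2]=[S@:7](C)[CH2:6][CH3:9]>>[CH2:9]=[CH2:6].CC(C)OC(=O)[NH:2][S:7]C`. The step drawn here, read from left to right, is a syn elimination of a sulfilimine over five centres, the nitrogen taking the beta hydrogen, giving an alkene and a sulfenamide.

On the left stands one molecule, the sulfilimine `[CH3:9][CH2:6][S@@:7](C)=[N:2]C(=O)OC(C)C`, in which S7 is drawn as a stereocentre. On the right stand two molecules. One is ethene, `[CH2:9]=[CH2:6]`, built from C9 and C6. The other is the sulfenamide `C[S:7][NH:2]C(=O)OC(C)C`, which holds S7, N2 and the isopropoxycarbonyl group, and in which S7 carries no stereo mark. H9-N2 is the new bond on the product side, and it gives the nitrogen a hydrogen of its own. H9-C9 is gone from the methyl end, and C6-S7 is gone as well, which parts the two carbons from the sulfur. C9-C6, drawn single on the left, rises to a double bond on the right. The sulfur-nitrogen bond is drawn double on the left and single on the right.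

The class is one in which one molecule becomes two; everything here is at B3LYP-D3(BJ)/def2-SVP in the gas phase, the geometries and harmonic frequencies too; each reaction energy is the difference between the separate, relaxed molecules of the two sides: what the product side has, less what the reactant side has. This step's reaction energy: -5.6 kcal/mol in electronic energy, -7.9 kcal/mol with zero-point energy; the correction is -2.3 kcal/mol. The correction is a change in zero-point energy, the energy that every vibration keeps even at absolute zero: where one molecule splits, some of its vibrations turn into translation and rotation of the two parts, which takes from the product side's zero-point energy. Whatever the class, over 8,900 computed steps in which one molecule becomes two, the largest with 27 non-hydrogen atoms, the median correction is -3.7 kcal/mol, four in five from -5.0 kcal/mol to -2.4 kcal/mol; without a class to go by, the rule by the count of molecules gives the estimate: the electronic reaction energy less 3.7 kcal/mol, with a margin of 1.3 kcal/mol. In this class by itself 95 steps are counted: a median correction of -2.6 kcal/mol, with four in five from -3.0 kcal/mol to -2.3 kcal/mol; this step lies at the upper end of that range. On a further step of the class the estimate of the reaction energy with zero-point energy is its electronic reaction energy less 2.6 kcal/mol, with a margin of 0.4 kcal/mol, and at least four in five of the counted corrections lie that near the median; neither margin says how accurate a reaction energy is at this level: each measures the spread of the correction. The rule by the count of molecules, worked on this step, gives -9.3 kcal/mol where the calculation has -7.9 kcal/mol: 1.4 kcal/mol apart, outside that rule's margin of 1.3 kcal/mol. The class's rule, worked likewise: -5.6 kcal/mol less 2.6 kcal/mol gives -8.2 kcal/mol, and that lies 0.3 kcal/mol from the computed -7.9 kcal/mol, inside the class's margin of 0.4 kcal/mol; the nearer estimate is the class's.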